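Here is the step I have to think through: `C[c:7]1oc(=O)[cH:3][cH:9][cH:2]1.CO[C:4]#[CH:1]>>CO[C:4]1=[CH:1][C@H:3]2C(=O)O[C@:7]1(C)[CH:2]=[CH:9]2`. The forecaster reasoned that the ring would act as the four-carbon part through C7, C2, C9 and C3. It reasoned that the alkyne would act as the two-carbon part through C4 and C1.

I name things before going on. As drawn, from left to right, this step is a Diels-Alder reaction of a 2-pyrone with an alkyne. Partner A is `C[c:7]1[cH:2][cH:9][cH:3]c(=O)o1`, which bears C2, C3, C7 and C9, and partner B is `[CH:1]#[C:4]OC`, which bears C1 and C4.

Now I read the drawing and commit to what it fixes. Partner A is a six-membered ring with one ring oxygen. The carbonyl carbon sits between that oxygen and C3. C7 stands on the other side of the ring oxygen and carries the methyl group. C2 and C9 link C7 to C3. In partner B, C4 carries the methoxy group and C1 carries a hydrogen. Two bonds form: C3-C1 and C7-C4. C1-C4 goes from a triple bond to a double bond. C9-C2 rises to a double bond. C3-C9 and C2-C7 drop to single bonds. The carbonyl group and the ring oxygen stay as a bridge between C3 and C7. That is my list, and I move on.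

Next I follow the forecaster's line on the two new bonds. The forecaster reasoned that the lactone carbonyl would drain the ring. It reasoned that the methoxy group would push density onto C1. To the forecaster C1 was the nucleophilic end of the alkyne and C4 the electrophilic end. The forecaster concluded that C3-C1 should form ahead of C7-C4. It pictured C7 becoming a quaternary centre and expected that change to keep C7-C4 long. The forecaster expected C3-C1 near a typical forming-bond distance and C7-C4 clearly longer.

Then the height of the climb. The forecaster expected a cost for losing the delocalization of the pyrone ring. It expected a second cost for bending the linear alkyne. The forecaster argued that the donor-acceptor match and the rigid bicyclic lactone would pay part of that back. From that balance the forecaster inferred its figure for the barrier.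

Last comes the look of the saddle point. The forecaster assumed that one bond would be well advanced and the other barely begun. It expected charge transfer to stabilize the saddle point before the bicyclic frame took shape. The forecaster concluded that the transition state would be central.

Now I turn to the calculation, and I fix the energy scale once. Energies are given in electronic energy at ωB97M-V/def2-TZVP//B3LYP-D3(BJ)/def2-SVP in the gas phase, unless something else is named, and a barrier is counted from the separated molecules. For the step as a whole there is a -47.8 kcal/mol reaction energy in electronic energy between the separate, relaxed molecules of the two sides at ωB97M-V/def2-TZVP//B3LYP-D3(BJ)/def2-SVP in the gas phase. The saddle point carries a single imaginary frequency of 514i cm-1, and the path has a single stage. I ask how high the climb is, and the computed answer is a barrier in electronic energy above the separated molecules at ωB97M-V/def2-TZVP//B3LYP-D3(BJ)/def2-SVP in the gas phase that comes to 22.8 kcal/mol. The blind forecast of 23.0 kcal/mol for the barrier in electronic energy above the separated molecules at ωB97M-V/def2-TZVP//B3LYP-D3(BJ)/def2-SVP in the gas phase came out 0.2 kcal/mol too high, which counts as a hit.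

I go to the geometry of that saddle point and take one bond at a time. The optimised structure has a C3-C1 distance of 2.26 Å at the transition state. The forecast of 2.15 Å for C3-C1 came out 0.11 Å too short, which counts as a hit. On to the second new bond, where the structure has a C7-C4 distance of 2.25 Å. The forecast of 2.55 Å for C7-C4 came out 0.30 Å too long. Then I look at the other end of the path and find a C3-C1 distance of 1.53 Å at the product end of the path and a C7-C4 distance of 1.53 Å.

Distances are settled, so I need a measure of how far each bond has come. The charges are IAO charges and the bond orders are of Wiberg's kind, in the IAO basis, at B3LYP-D3(BJ)/def2-SVP. The pair being made shows C3-C1 with a bond order of 0.31 at the transition state and C7-C4 with a bond order of 0.30. Around the ring I read C9-C2 with a bond order of 1.44, C3-C9 with a bond order of 1.41 and C2-C7 with a bond order of 1.36. In partner B there is C1-C4 with a bond order of 2.35. C3-C1 stands at 32% of its change in bond order, and C7-C4 stands at 31% of its change in bond order. I note a synchronicity of 0.99 at the transition state. C3-C1 and C7-C4 are about equally far along at the transition state. They are much more evenly formed than in the blind forecast, which had one bond well advanced and the other barely begun. On average the two forming bonds stand at 31% of their change in bond order at the transition state. The blind forecast that the transition state would be central does not hold: the saddle point is early.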